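Which bonds have to be made and broken when `C/[N+:7]([CH2-:1])=[CH:3]/C#N.C/[CH:4]=[CH:8]/C=O>>C[N:7]1[CH2:1][C@@H:4](C)[C@H:8](C=O)[C@H:3]1C#N` is read from left to right?

The step drawn here, read from left to right, is a 1,3-dipolar cycloaddition of an azomethine ylide to an alkene.

Two bonds have to be made, C3-C8 and C1-C4, and no bond breaks outright; C8-C4 drops to a single bond. Take the molecules one at a time. On the left stands the azomethine ylide `[CH2-:1]/[N+:7](C)=[CH:3]\C#N`. Its N7 bears a methyl group and a formal positive charge, and it is joined to two carbons: C1, a methylene end with a formal negative charge, and C3, which has a double bond to N7 and bears a cyano group and one hydrogen. Beside it stands the alkene `C/[CH:4]=[CH:8]/C=O`. Its double bond joins C4, which bears a methyl group and one hydrogen, to C8, which bears a formyl group and one hydrogen. On the right stands a single molecule, `C[C@@H:4]1[CH2:1][N:7](C)[C@H:3](C#N)[C@H:8]1C=O`, with no formal charges. Its five-membered ring runs through N7, C1, C4, C8 and C3, and the link between N7 and C3 is drawn single there. C3, C4 and C8 are stereocentres as drawn, and each keeps its one hydrogen.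

All energies are electronic energies in the gas phase; one set of geometries, optimised at B3LYP-D3(BJ)/def2-SVP, serves both levels; each reaction energy is taken between the separate, relaxed molecules of the two sides.

This step's reaction energy reads -52.5 kcal/mol at B3LYP-D3(BJ)/def2-SVP and -45.3 kcal/mol at B3LYP-D3(BJ)/def2-TZVP; that is a shift of +7.2 kcal/mol.

In this class, with 449 steps counted, the median shift is +6.7 kcal/mol and eight of ten fall between +5.9 kcal/mol and +8.0 kcal/mol; this step is among those counted and lies inside that span.

With a further step of this class in hand, add 6.7 kcal/mol to the value at B3LYP-D3(BJ)/def2-SVP, and the result estimates that step's reaction energy at B3LYP-D3(BJ)/def2-TZVP, usually to within 1.3 kcal/mol (how far that span reaches from its median); the margin is on the shift between the two levels alone, not on how accurate either level is.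

On this step: -52.5 kcal/mol plus 6.7 kcal/mol gives -45.8 kcal/mol, where B3LYP-D3(BJ)/def2-TZVP gives -45.3 kcal/mol; the difference, 0.5 kcal/mol, is inside the margin.

How often such an estimate holds was counted on some computed cases of the class; for further cases it may hold less often.

For steps of this kind the more reliable ωB97M-V/def2-TZVP puts the reaction energy about 14 kcal/mol lower than B3LYP-D3(BJ)/def2-TZVP does, which would make it about -59 kcal/mol for this step.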